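Which bonds change in this step, and what does its barrier say for a further step of its class? In `C[S@:3](=O)[O:7][CH2:8][C:1](c1cccnc1)=[CH2:9]>>C[S@@:3](=O)([CH2:9][C:1](c1cccnc1)=[CH2:8])=[O:7]`, the left-hand structure has S3 bonded to a methyl group, to an oxygen drawn with a double bond, and to O7 by a single bond, and O7 links S3 to the methylene carbon C8. C8 is joined to C1, which bears a pyridine ring through a ring carbon and is double-bonded to the terminal methylene carbon C9. As drawn, from left to right, this step is a [2,3] rearrangement of an allyl sulfinate to an allyl sulfone.

The reactant holds S3, O7, C8, C1 and C9 in one open chain, with S3 and C9 at its two ends. C9-S3 forms, joining the sulfur to the terminal carbon. C8-O7 breaks. O7-S3 rises to a double bond. C9-C1 drops to a single bond. C1-C8 rises to a double bond. In the product, S3 carries four partners: the methyl carbon, C9 and two oxygens, each drawn with a double bond. C9 is a methylene carbon between S3 and C1, and C8 is the terminal methylene carbon on C1. At the saddle point the reacting atoms form a ring of five atoms.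

Every barrier here is an electronic energy at B3LYP-D3(BJ)/def2-SVP; each barrier stands above the reactant at its lowest located minimum; a solvent model enters by single points alone, on the geometries optimised in the gas phase. This step has a barrier of 31.6 kcal/mol in a conductor-like polarizable continuum model of acetonitrile and one of 32.0 kcal/mol in the SMD (solvation model based on density) continuum model of acetonitrile: a change of +0.4 kcal/mol. Looking at all 96 counted steps of this class, the median of the shifts is +0.5 kcal/mol, and +0.3 kcal/mol to +0.9 kcal/mol is the span of eight in ten; this step, itself counted, lies within that span. Should a further step of the class come up, add 0.5 kcal/mol to the value in the conductor-like model of acetonitrile, and the result estimates that step's barrier in the SMD model of acetonitrile; that estimate has a margin of 0.4 kcal/mol (so far does the span reach from its median); such a margin leaves each model's own error aside; the margin of this class is larger than half of its median shift (0.4 kcal/mol against 0.5 kcal/mol): in eight of ten counted steps the barrier shifts the same way, by +0.3 kcal/mol at one end and +0.9 kcal/mol at the other. Worked through for this step, 31.6 kcal/mol plus 0.5 kcal/mol equals 32.1 kcal/mol; computed in the SMD model of acetonitrile, the barrier is 32.0 kcal/mol, so that 0.1 kcal/mol lies between the two, inside the margin; the barrier in the conductor-like model of acetonitrile, left as it is, lies 0.4 kcal/mol from the value computed in the SMD model of acetonitrile.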